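`CC[C:3]#[N+:5][O-:2].Fc1cc(F)cc([C:1]#[N:7])c1`

Two bonds have to be made on this board, C3-N7 and O2-C1, and no bond breaks, in `CC[C:3]#[N+:5][O-:2].Fc1cc(F)cc([C:1]#[N:7])c1>>CC[c:3]1[n:5][o:2][c:1](-c2cc(F)cc(F)c2)[n:7]1`. On the left, C3-N5 and N7-C1 are both drawn as triple bonds, with N5 carrying the positive formal charge and O2 the negative one. On the right, reading round the ring, we meet C3, N5, O2, C1 and N7, five atoms in all. The ethyl group stays on C3 and the difluorophenyl ring stays on C1. The step drawn here, read from left to right, is a 1,3-dipolar cycloaddition of a nitrile oxide to a cyano group.

So we have one saddle point between these two ends, and we put our questions to it. How high is it? From which zero do we count? What becomes of the number when we keep the structures and change the method, or the medium?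

We need a convention for the energies, and we take this one: unless something else is named, an energy here is an electronic energy at ωB97M-V/def2-TZVP on geometries from B3LYP-D3(BJ)/def2-SVP in the gas phase and a barrier is counted from the separated molecules. On that footing, the calculation gives a barrier of 11.5 kcal/mol above the separated molecules, in electronic energy at ωB97M-V/def2-TZVP//B3LYP-D3(BJ)/def2-SVP in the gas phase.

Now look at the other zero. The two partners form a complex at the reactant end of the path, and that minimum is a starting point of its own. From there, we write down a barrier of 19.0 kcal/mol above the complex of the two partners, in electronic energy at ωB97M-V/def2-TZVP//B3LYP-D3(BJ)/def2-SVP in the gas phase. How far apart do the two zeros lie? Counted from the complex of the two partners the barrier in electronic energy at B3LYP-D3(BJ)/def2-SVP in the gas phase is 9.8 kcal/mol higher than counted from the separated molecules. One caution: in a basis of this size each partner borrows the other's basis functions once the two are close, which lowers the complex and the transition state by a few kcal/mol against the separated molecules (basis-set superposition).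

Now we turn to the method behind the energy. With the saddle point and the minima on both sides kept as optimised at B3LYP-D3(BJ)/def2-SVP, the barrier in electronic energy above the separated molecules in the gas phase comes to 8.4 kcal/mol at B3LYP-D3(BJ)/def2-SVP, 12.9 kcal/mol at B3LYP/6-31G(d), 14.6 kcal/mol at M06-2X/def2-TZVP, 13.2 kcal/mol at ωB97X-D/6-311+G(d,p) and 11.5 kcal/mol at ωB97M-V/def2-TZVP. We take the shifts one pair at a time. To begin with, from B3LYP-D3(BJ)/def2-SVP to B3LYP/6-31G(d)//B3LYP-D3(BJ)/def2-SVP the barrier, counted from the separated molecules, rises by 4.5 kcal/mol; both barriers are in electronic energy in the gas phase. For the next pair, from B3LYP-D3(BJ)/def2-SVP to M06-2X/def2-TZVP//B3LYP-D3(BJ)/def2-SVP the barrier, counted from the separated molecules, rises by 6.2 kcal/mol; both barriers are in electronic energy in the gas phase. And for the third pair, from B3LYP-D3(BJ)/def2-SVP to ωB97X-D/6-311+G(d,p)//B3LYP-D3(BJ)/def2-SVP the barrier, counted from the separated molecules, rises by 4.8 kcal/mol; both barriers are in electronic energy in the gas phase.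

Last, we surround the molecules with a continuum, and the board holds two models for each of two solvents. We begin with one solvent: going from the gas phase to a conductor-like polarizable continuum model of toluene at B3LYP-D3(BJ)/def2-SVP, in electronic energy, raises the barrier, counted from the separated molecules, by 2.5 kcal/mol. In its second model, going from the gas phase to the SMD (solvation model based on density) continuum model of toluene at B3LYP-D3(BJ)/def2-SVP, in electronic energy, raises the barrier, counted from the separated molecules, by 2.6 kcal/mol. Turning to the other solvent, going from the gas phase to a conductor-like polarizable continuum model of acetonitrile at B3LYP-D3(BJ)/def2-SVP, in electronic energy, raises the barrier, counted from the separated molecules, by 4.7 kcal/mol. And in its second model, going from the gas phase to the SMD (solvation model based on density) continuum model of acetonitrile at B3LYP-D3(BJ)/def2-SVP, in electronic energy, raises the barrier, counted from the separated molecules, by 4.3 kcal/mol.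

Where does the step lead? It has a -54.9 kcal/mol reaction energy between the minima at the two ends of the path, in electronic energy at ωB97M-V/def2-TZVP//B3LYP-D3(BJ)/def2-SVP in the gas phase. It also has a -49.2 kcal/mol reaction energy between the minima at the two ends of the path, in electronic energy at B3LYP-D3(BJ)/def2-SVP in the gas phase.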